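Take a look at the groups around the reacting atoms in this drawing: `C[S@@:6](=[O:2])[CH2:3][CH2:4]c1c(F)c(F)c(F)c(F)c1F>>C[S:6][OH:2].Fc1c(F)c(F)c([CH:4]=[CH2:3])c(F)c1F`. As drawn, from left to right, this step is a sulfoxide syn elimination. What sits on S6 on the left? A methyl group, the oxygen O2 on a double bond, and the methylene carbon C3. The drawing also marks a fixed configuration at S6, and S6 on the right carries no such mark. C3 is joined to C4, a second methylene carbon. And what does C4 carry? It bears H4, one further hydrogen, and a pentafluorophenyl ring. That ring has six carbons, five of them with a fluorine and the sixth bonded to the chain. The single molecule on the left is a methyl sulfoxide, with a two-carbon chain between sulfur and ring. How many molecules stand on the right? Two. One is methanesulfenic acid: S6 bears the methyl group and is singly bonded to O2, and O2 bears the former H4. The other is pentafluorostyrene, where C4 and C3 make up the vinyl group on the ring. Which bonds are new, and which are gone? H4 passes from C4 to O2: H4-O2 forms and H4-C4 breaks. C3-S6 breaks too, which parts the sulfur from the chain. C4-C3 rises to a double bond, with C4 holding one hydrogen and the ring, and C3 holding two hydrogens. The sulfur-oxygen bond is drawn double on the left and single on the right. A reaction energy is the difference between the separate, relaxed molecules of the two sides; electronic energies in the gas phase are used throughout; one set of geometries, optimised at B3LYP-D3(BJ)/def2-SVP, serves both levels. This step's reaction energy reads 3.0 kcal/mol at B3LYP/def2-SVP and 11.3 kcal/mol at B3LYP-D3(BJ)/def2-SVP; the shift is +8.3 kcal/mol. Within the class, over 121 counted steps, the same change of level shifts the reaction energy by +8.4 kcal/mol in the median, by +6.2 kcal/mol to +11.4 kcal/mol in eight of ten; this step is among those counted and lies inside that span. As to a further step of the class, its reaction energy at B3LYP/def2-SVP plus 8.4 kcal/mol stands for the one at B3LYP-D3(BJ)/def2-SVP, give or take 3.0 kcal/mol, as far as that span reaches from the median; the margin tells how well the one level can stand in for the other in this class, not how accurate either is. For this step the rule yields 3.0 kcal/mol plus 8.4 kcal/mol, that is 11.4 kcal/mol; the calculation at B3LYP-D3(BJ)/def2-SVP has 11.3 kcal/mol, a gap of 0.1 kcal/mol, inside the margin; taken over unchanged, the value at B3LYP/def2-SVP would lie 8.3 kcal/mol from the one at B3LYP-D3(BJ)/def2-SVP. The def2-SVP basis is too small for the bonds of oxidised sulfur. This step's reaction energy is better taken from ωB97M-V/def2-TZVP, which on the same geometries gives +18.7 kcal/mol.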